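In `CC(=O)OC[C:9]1=[C:6](C(F)(F)F)[CH2:4][N:2]=[N:7][CH2:5]1` the trifluoromethyl group sits on C6, next to the methylene carbon C4, and the acetoxymethyl group sits on C9, next to the methylene carbon C5. C4 is bonded to N2 and C5 to N7, and a double bond joins N2 and N7, which closes a six-membered ring. The step as drawn is `CC(=O)OC[C:9]1=[C:6](C(F)(F)F)[CH2:4][N:2]=[N:7][CH2:5]1>>CC(=O)OC[C:9]([C:6](C(F)(F)F)=[CH2:4])=[CH2:5].[N:2]#[N:7]`. As drawn, from left to right, this step is a retro-Diels-Alder loss of dinitrogen from a 3,6-dihydropyridazine to a diene. C4-N2 and C5-N7 break, C4-C6 and C9-C5 rise to double bonds, C6-C9 drops to a single bond and N7-N2 rises to a triple bond.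

The forecaster reasoned that the nitrogen-nitrogen triple bond and the conjugation of the new diene would outweigh the two lost carbon-nitrogen single bonds. It reasoned that the trifluoromethyl group would twist the diene and trim that gain a little. The forecaster pictured a transition state that would retain much of the bonding of both partners. The forecaster judged that the two breaking bonds would be ordinary single bonds to saturated carbons. It expected the trifluoromethyl group to ease the ring opening somewhat.

From here on, energies are given in electronic energy at ωB97M-V/def2-TZVP//B3LYP-D3(BJ)/def2-SVP in the gas phase, unless something else is named, and a barrier is counted from the reactant at its lowest located minimum. The calculation yields a barrier in electronic energy above the reactant at its lowest located minimum at ωB97M-V/def2-TZVP//B3LYP-D3(BJ)/def2-SVP in the gas phase that comes to 12.5 kcal/mol. The blind forecast of 32.0 kcal/mol for the barrier in electronic energy above the reactant at its lowest located minimum at ωB97M-V/def2-TZVP//B3LYP-D3(BJ)/def2-SVP in the gas phase lies 19.5 kcal/mol over the calculated value.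

The same saddle point can now be read in other kinds of energy. With zero-point energy included, it has a barrier in electronic energy with zero-point energy above the reactant at its lowest located minimum at ωB97M-V/def2-TZVP//B3LYP-D3(BJ)/def2-SVP in the gas phase that comes to 10.6 kcal/mol. Enthalpy brings a barrier in enthalpy above the reactant at its lowest located minimum at ωB97M-V/def2-TZVP//B3LYP-D3(BJ)/def2-SVP in the gas phase that comes to 10.7 kcal/mol. Free energy brings a barrier in free energy (harmonic, 1 atm) above the reactant at its lowest located minimum at ωB97M-V/def2-TZVP//B3LYP-D3(BJ)/def2-SVP in the gas phase that comes to 10.7 kcal/mol. The treatment of the low modes after Grimme brings a barrier in free energy (low modes after Grimme, 1 atm) above the reactant at its lowest located minimum at ωB97M-V/def2-TZVP//B3LYP-D3(BJ)/def2-SVP in the gas phase that comes to 10.7 kcal/mol. A standard state is the reference concentration or pressure to which a free energy refers, and for a dissolved species it is a fixed molar concentration. On that reference, the low-mode treatment has a barrier in free energy (low modes after Grimme, 1 M) above the reactant at its lowest located minimum at ωB97M-V/def2-TZVP//B3LYP-D3(BJ)/def2-SVP in the gas phase that comes to 10.7 kcal/mol.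

The structures can also stay fixed while the method changes. Across the methods, keeping the structures of the saddle point and of the minima on both sides as B3LYP-D3(BJ)/def2-SVP gave them, the barrier in electronic energy above the reactant at its lowest located minimum in the gas phase is 10.2 kcal/mol at B3LYP-D3(BJ)/def2-SVP, 9.8 kcal/mol at B3LYP/6-31G(d), 8.7 kcal/mol at B3LYP-D3(BJ)/def2-TZVP, 15.6 kcal/mol at ωB97X-D/def2-SVP and 12.5 kcal/mol at ωB97M-V/def2-TZVP.

Continuum solvent comes last. Going from the gas phase to the SMD (solvation model based on density) continuum model of acetonitrile at B3LYP-D3(BJ)/def2-SVP, in electronic energy, raises the barrier, counted from the reactant at its lowest located minimum, by 2.0 kcal/mol. Likewise, going from the gas phase to the SMD (solvation model based on density) continuum model of toluene at B3LYP-D3(BJ)/def2-SVP, in electronic energy, raises the barrier, counted from the reactant at its lowest located minimum, by 1.2 kcal/mol.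

The step leads to the diene and dinitrogen. The path closes with a -36.6 kcal/mol reaction energy in electronic energy between the minima at the two ends of the path at ωB97M-V/def2-TZVP//B3LYP-D3(BJ)/def2-SVP in the gas phase. The blind forecast of -46.0 kcal/mol for the reaction energy in electronic energy between the separate, relaxed molecules of the two sides at ωB97M-V/def2-TZVP//B3LYP-D3(BJ)/def2-SVP in the gas phase lies 9.4 kcal/mol under the calculated value.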